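Bonds to make and break, read off `CCC[C:9]1=[C:4](C)[O:3][C:5](=[O:10])[C:8]1=[O:6]>>CCC[C:9]([C:4](C)=[O:3])=[C:8]=[O:6].[C-:5]#[O+:10]`: O3-C5 and C5-C8 break, and no new pair of atoms gets joined. As drawn, from left to right, this step is a loss of carbon monoxide from a furan-2,3-dione to an alpha-oxoketene. The reactant is a five-membered ring of O3, C4, C9, C8 and C5. C5 is a carbonyl carbon bonded to O3 and C8, with O10 as its carbonyl oxygen. C8 is a ketone carbon bonded to C5 and C9, with O6 as its oxygen. C9 and C4 share the ring double bond; a propyl chain sits on C9 and a methyl group on C4. Once both bonds at C5 are cut, C5 and O10 make up carbon monoxide, drawn with a formal minus charge on C5 and a formal plus charge on O10, and C5-O10 rises to a triple bond. In the open-chain product, O3-C4 rises to a double bond, which gives an acetyl group, and C9-C4 drops to a single bond. C8-C9 rises to a double bond, and C9, C8 and O6 form the ketene unit, with the propyl chain and the acetyl group both on C9. Each barrier stands above the reactant at its lowest located minimum; every barrier here is an electronic energy at B3LYP-D3(BJ)/def2-SVP; no structure was relaxed in a solvent model: each such model acts on the gas-phase geometries as they are. The barrier of this step is 32.5 kcal/mol in the gas phase, 34.2 kcal/mol in a conductor-like polarizable continuum model of toluene; the shift with the change of medium is +1.7 kcal/mol. Across the 368 steps counted in this class, the shift of the barrier has +1.7 kcal/mol as its median and +0.9 kcal/mol to +2.0 kcal/mol as the span of eight in ten; this step is one of the counted; it lies within that span. Should a further step of the class come up, the barrier in the gas phase plus 1.7 kcal/mol serves as the estimate of the one in the conductor-like model of toluene; the margin on that is 0.8 kcal/mol, the farthest that the span runs from its median; the margin takes up the spread of the shift: how near a continuum model comes to a real solvent is another matter. Put to this step, the rule gives 32.5 kcal/mol plus 1.7 kcal/mol, or 34.2 kcal/mol: to the tenth the barrier computed in the conductor-like model of toluene; without the 1.7 kcal/mol of the rule the gap is 1.7 kcal/mol.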